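The question is what happens to the barrier of the cycloaddition `C/[N+:8]([CH2-:9])=[CH:7]/C.C[Se][CH:4]=[CH2:5]>>C[Se][C@@H:4]1[CH2:9][N:8](C)[C@@H:7](C)[CH2:5]1` when the methyl group on C7 is replaced by an acetyl group.

In the dipole `[CH2-:9]/[N+:8](C)=[CH:7]\C`, N8 stands in the middle and carries a methyl group, C9 is a bare methylene end, and C7 is the other end and carries the group that varies. In the alkene `[CH2:5]=[CH:4][Se]C`, C4 carries the methylseleno group and C5 is the terminal carbon. Two bonds form, C7-C5 and C9-C4, while C5-C4 and C7-N8 each drop to a single bond. The product of the methyl member is the five-membered ring `C[Se][C@H:4]1[CH2:5][C@H:7](C)[N:8](C)[CH2:9]1`. The acetyl member starts from the dipole `[CH2-:9]/[N+:8](C)=[CH:7]\[C:3](C)=O`, with the carbonyl carbon C3 bonded to C7. The varied group sits directly on an atom that gains a bond.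

The forecaster reasoned that the methylseleno group would make the alkene electron-rich and that the plain methyl dipole would be a mismatched partner for it. It reasoned that the carbonyl would lower the unoccupied orbital of the dipole and make it a better acceptor toward such an alkene. The forecaster concluded that the acetyl member would have the lower barrier and guessed a size for the gap.

The level is ωB97M-V/def2-TZVP//B3LYP-D3(BJ)/def2-SVP in the gas phase and the energies are given in electronic energy, unless something else is named; a barrier is counted from the separated molecules. The blind forecast that the acetyl member would have the lower barrier does not hold: the barrier in electronic energy above the separated molecules at ωB97M-V/def2-TZVP//B3LYP-D3(BJ)/def2-SVP in the gas phase for the methyl member, -1.4 kcal/mol, is lower than that for the acetyl member, 3.7 kcal/mol. On the size of the gap, the blind forecast of 4.0 kcal/mol for the gap by which the acetyl member would lie below the other, both barriers taken in electronic energy above the separated molecules at ωB97M-V/def2-TZVP//B3LYP-D3(BJ)/def2-SVP in the gas phase, came out 9.1 kcal/mol too large. In the calculation, the barrier in electronic energy above the separated molecules at ωB97M-V/def2-TZVP//B3LYP-D3(BJ)/def2-SVP in the gas phase of the methyl member lies 5.1 kcal/mol below that of the acetyl member. For the level of the geometries, the barrier in electronic energy above the separated molecules at B3LYP-D3(BJ)/def2-SVP in the gas phase for the acetyl member, 0.3 kcal/mol, is higher than that for the methyl member, -4.6 kcal/mol.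

Now the two transition states. The methyl member comes to an endo transition state, the acetyl member to an endo one with its carbonyl group turned s-cis to the reacting C7-N8 double bond. For what sits inside them, the charges are IAO charges and the bond orders are of Wiberg's kind, in the IAO basis, at B3LYP-D3(BJ)/def2-SVP. The transition state is early in both members.

The group stands on C7. The bond to look at next is C7-C5, which forms at that carbon. The two members are about the same in the share of its change in bond order that C7-C5 has made, the charge on C5 and the charge on C4, all at the transition state. C7-C5 and C9-C4 are about equally far along at the transition state of the methyl member. The other new bond is C9-C4, at the opposite end of the dipole. The share of its change in bond order that C9-C4 has made at the transition state of the methyl member, 19%, is smaller than that at the transition state of the acetyl member, 33%.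

The step ends at the ring, and the reaction energy in electronic energy between the separate, relaxed molecules of the two sides at ωB97M-V/def2-TZVP//B3LYP-D3(BJ)/def2-SVP in the gas phase for the methyl member, -70.9 kcal/mol, is lower than that for the acetyl member, -56.3 kcal/mol.

Back at the transition state, the ends of the dipole remain to be compared, C7 and C9. The charge on C7 at the transition state of the acetyl member, -0.17 e, is more negative than that at the transition state of the methyl member, -0.11 e, and the charge on C9 at the transition state of the acetyl member, -0.20 e, is more positive than that at the transition state of the methyl member, -0.31 e.

How does the charge on C9 go along with the barrier in this pair?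

In this pair the lower barrier in electronic energy above the separated molecules at ωB97M-V/def2-TZVP//B3LYP-D3(BJ)/def2-SVP in the gas phase goes with the more negative charge on C9 at the transition state.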